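The question is which bonds change between the named atoms of this step, and how its computed barrier stands in its class. In `Clc1ccc([C:5]#[CH:6])cc1.C[S:7][OH:3]>>C[S@:7](/[CH:6]=[CH:5]/c1ccc(Cl)cc1)=[O:3]`, a para-chlorophenyl group sits on C5 of the alkyne, C6 carries one hydrogen, a methyl group sits on S7, and O3 carries H3. As drawn, from left to right, this step is a syn addition of a sulfenic acid to an alkyne over five centres, giving the vinyl sulfoxide. One molecule is the alkyne, whose C5 and C6 are joined by a triple bond; the other is the sulfenic acid, in which S7 is singly bonded to O3 and to the methyl carbon. C6-S7 forms, joining the sulfur to the alkyne carbon that bears hydrogen. C5-H3 forms at the carbon that bears the aryl ring, and O3-H3 breaks, with H3 passing from O3 to C5. The product has a double bond between C5 and C6, and O3 is doubly bonded to S7. S7 carries the methyl group, O3 and C6, and it is drawn as a stereocentre. Across the double bond, S7 and the aryl ring stand on opposite sides, and C5 and C6 each carry one hydrogen. Nothing was optimised in a solvent model: the gas-phase geometries are kept, and the energy in such a model is computed on them as they are; each barrier stands above the separated molecules; barriers are told in electronic energy, at B3LYP-D3(BJ)/def2-SVP. In the gas phase this step's barrier is 9.2 kcal/mol; in a conductor-like polarizable continuum model of acetonitrile it is 11.8 kcal/mol, and the shift is +2.6 kcal/mol. Among the steps counted for the class, 338 in all, eight of ten shifts lie from +2.3 kcal/mol to +3.7 kcal/mol, around a median of +3.0 kcal/mol; this step belongs to those counted and lies within that span. As for a further step of this class, the barrier in the gas phase plus 3.0 kcal/mol serves as the estimate of the one in the conductor-like model of acetonitrile, the margin being 0.7 kcal/mol (so far does the span reach from its median); the margin takes up the spread of the shift: how near a continuum model comes to a real solvent is another matter. For the step at hand, 9.2 kcal/mol plus 3.0 kcal/mol gives 12.2 kcal/mol; the calculation in the conductor-like model of acetonitrile gives 11.8 kcal/mol, and that leaves 0.4 kcal/mol, inside the margin; the barrier in the gas phase, left as it is, lies 2.6 kcal/mol from the value computed in the conductor-like model of acetonitrile.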